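Question: how far apart do the barriers of this step lie in two kinds of calculation, does the step go with its class, and what is to be allowed for on a next step of that class?

As drawn in `C/[CH:6]=[N:4]/O.[H]/N=[CH:3]/[NH:8]C>>[H]/N=[CH:3]/[CH:6](C)[N:4](O)[NH:8]C`, C6 carries a methyl group and a hydrogen atom, N4 carries a hydroxyl group, C3 carries a hydrogen atom and a doubly bonded imine nitrogen, and N8 carries a methyl group and a hydrogen atom. This step is classed by the bonds that change in it: a carbon-carbon bond forms, a nitrogen-nitrogen bond forms, a carbon-nitrogen bond breaks and a carbon-nitrogen double bond becomes a single bond; the other members are steps that start from two molecules, taken from a public data set and computed anew, that share this pattern. The sorting looks at the changing bonds and at which of them share an atom, at nothing beyond in the molecules; the members hold up to 10 non-hydrogen atoms.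

One molecule is an oxime, in which C6 and N4 share the carbon-nitrogen double bond. The other is a formamidine, in which C3 stands between the imine nitrogen and N8. Two bonds form and one breaks: C3-C6 forms, N8-N4 forms, and N8-C3 breaks, while C6-N4 drops to a single bond. At the saddle point the reacting atoms C3, C6, N4 and N8 form a ring of four atoms. The product is an open chain in which C6 bears C3, N4, its methyl group and its hydrogen atom, and N4 bears C6, N8 and its hydroxyl group.

Barriers from the separated molecules, in electronic energy, in the gas phase, on geometries optimised at B3LYP-D3(BJ)/def2-SVP. +5.7 kcal/mol: by so much this step's barrier moves from B3LYP-D3(BJ)/def2-SVP, 76.5 kcal/mol, to ωB97M-V/def2-TZVP, 82.2 kcal/mol. Its class, 44 steps computed alike, has a median of +6.7 kcal/mol for that change, with eight of ten from +4.8 kcal/mol to +9.7 kcal/mol: this step lies inside that span. The rule to carry over to a next step of this class computed alike: barrier at B3LYP-D3(BJ)/def2-SVP plus the class's median gives the barrier at ωB97M-V/def2-TZVP, within 3.0 kcal/mol for eight of ten or more of the steps counted. If nothing is added, this step's barrier at B3LYP-D3(BJ)/def2-SVP is 5.7 kcal/mol off the one at ωB97M-V/def2-TZVP; once the median is added the distance is 1.0 kcal/mol (the sum: 83.2 kcal/mol): within the allowance. This step belongs to the 44 steps counted.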